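`O[N:6]1[CH:2]=N[CH2:7][CH:9]1O`

Let us circle the four atoms where everything happens: C2, N6, C9 and C7, which at the saddle point form a ring of four reacting atoms. We start from `O[N:6]1[CH:2]=N[CH2:7][CH:9]1O`, a five-membered ring that carries one hydroxyl group on N6 and another on C9. Reading round it, N6 is joined to C2 and to C9, C9 is joined to C7, and an unlabelled nitrogen bridges C7 and C2.

Now we draw the products, `O/[N:6]=[CH:9]\O` and `N1=[CH:2][CH2:7]1`. N6-C2 breaks and C9-C7 breaks, so N6 and C9 leave as one fragment with both hydroxyl groups. C9-N6, drawn single in the starting ring, rises to a double bond. In the other fragment C7-C2 forms, and with the bridging nitrogen that closes a three-membered ring. The whole step on one line is `O[N:6]1[CH:2]=N[CH2:7][CH:9]1O>>O/[N:6]=[CH:9]\O.N1=[CH:2][CH2:7]1`.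

What do we want to know? How high is the saddle point above the reactant, what does the step cost from end to end, and how does the number differ from one level to the next?

We fix our convention here: what follows is electronic energy at B3LYP-D3(BJ)/def2-SVP in the gas phase wherever nothing else is named, with each barrier counted from the minimum at the reactant end of the path. At the geometry's own level the calculation gives a barrier of 96.7 kcal/mol in electronic energy above the minimum at the reactant end of the path at B3LYP-D3(BJ)/def2-SVP in the gas phase. The two ends of the path are separated by a reaction energy of 39.4 kcal/mol in electronic energy between the minima at the two ends of the path at B3LYP-D3(BJ)/def2-SVP in the gas phase.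

We take away the dispersion term and keep everything else, and we find a barrier of 97.2 kcal/mol in electronic energy above the minimum at the reactant end of the path at B3LYP/def2-SVP//B3LYP-D3(BJ)/def2-SVP in the gas phase. As for that term, at B3LYP-D3(BJ)/def2-SVP, in electronic energy, the D3(BJ) dispersion term moves the barrier, counted from the minimum at the reactant end of the path, by 0.5 kcal/mol, which counts as about the same.

Next on the board is M06-2X/def2-TZVP, with a barrier of 93.5 kcal/mol in electronic energy above the minimum at the reactant end of the path at M06-2X/def2-TZVP//B3LYP-D3(BJ)/def2-SVP in the gas phase. Set against our starting number, in electronic energy in the gas phase, the change from B3LYP-D3(BJ)/def2-SVP to M06-2X/def2-TZVP//B3LYP-D3(BJ)/def2-SVP lowers the barrier, counted from the minimum at the reactant end of the path, by 3.2 kcal/mol. For the end-to-end cost the single points yield a reaction energy of 38.3 kcal/mol in electronic energy between the minima at the two ends of the path at M06-2X/def2-TZVP//B3LYP-D3(BJ)/def2-SVP in the gas phase.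

Then we turn to ωB97M-V/def2-TZVP, which has a barrier of 95.3 kcal/mol in electronic energy above the minimum at the reactant end of the path at ωB97M-V/def2-TZVP//B3LYP-D3(BJ)/def2-SVP in the gas phase. The products come with a reaction energy of 40.3 kcal/mol in electronic energy between the minima at the two ends of the path at ωB97M-V/def2-TZVP//B3LYP-D3(BJ)/def2-SVP in the gas phase. For the shift, in electronic energy in the gas phase, the change from B3LYP-D3(BJ)/def2-SVP to ωB97M-V/def2-TZVP//B3LYP-D3(BJ)/def2-SVP lowers the barrier, counted from the minimum at the reactant end of the path, by 1.4 kcal/mol.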